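The forecaster saw the structures and the bonds that change, and it saw no number of the calculation. Here is the step as drawn: `Clc1ccc(-c2csc(N/N=C(/C[c:2]3[cH:9][c:8]([N+](=O)[O-])c(cc3)F)C(=O)O)n2)cc1Cl.[CH3:1]>>c1(ccc(cc1Cl)-c1nc(sc1)N/N=C(\C(O)=O)C[C:2]1[C@@H:9]([CH3:1])[C:8]([N+]([O-])=O)C(=CC=1)F)Cl`. The change drawn is an attack of a small carbon radical at a ring carbon of a six-membered aromatic ring.

C1 is the carbon of the methyl radical. In the substrate, C9 carries a hydrogen on the six-membered ring and sits between C2, which bears the side chain, and C8, which bears the nitro group. The fluorine stands on the ring carbon next to C8. The bond C9-C1 forms. C8-C9 and C2-C9 each drop to a single bond, and the product is drawn with the unpaired electron on C8.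

The forecaster expected the strong new bond to make the step exothermic overall. It pictured an early transition state with the methyl radical far from C9. The forecaster expected the spin in the product to be spread over C8, C2 and the ring carbon para to C9. It reasoned that the nitro group on C8 could delocalise that spin. The forecaster judged the methyl radical to be mildly nucleophilic. It thought the nitro and fluoro groups should lower the barrier through polar charge transfer from the methyl radical into the ring. The forecaster used methyl addition to plain benzene as its yardstick and expected the nitro group beside C9 to bring the barrier down from there. It argued that a stabilised, earlier transition state should have a slightly long C9-C1 distance.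

Numbers mean gas-phase electronic energy, counted from the separate molecules. Behind both geometries and energies stands OrbMol v2 (a neural network potential).

For this addition the calculation yields a 5.8 kcal/mol barrier. The blind forecast of 6.0 kcal/mol for the barrier turned out 0.2 kcal/mol too high. For the overall step the computation gives a reaction energy that comes to -20.4 kcal/mol between the isolated, relaxed molecules of both sides. The barrier rests on one initial conformer.

Now the ring bonds at C9, in three pictures. The optimised geometries have a C8-C9 length of 1.38 Å in the path's first minimum and C2-C9 at 1.39 Å at the path's start. Next stand C8-C9 at 1.41 Å at the saddle and C2-C9 at 1.41 Å at the saddle. Then come C8-C9 at 1.50 Å at the end of the path and C2-C9 at 1.50 Å at the product end of the path.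

The remaining question is the distance between the methyl carbon and the ring. Here the calculation places C9-C1 at 1.55 Å at the path's end and C9-C1 at 2.24 Å at the saddle. The forecast of 2.32 Å for C9-C1 lay 0.08 Å too long. The potential was built to copy ωB97M-V/def2-TZVPD. The energy of the separated reactants was raised by four tenths of a kcal/mol, a shift fitted to DFT on like steps.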